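`C[c:4]1[n:11][cH:7][cH:8][n:3][n:6]1.C[C:2](C)=[CH2:9]>>C[C@:4]12[N:11]=[CH:7][C@H:8]([N:3]=[N:6]1)[CH2:9][C:2]2(C)C`

`C[c:4]1[n:11][cH:7][cH:8][n:3][n:6]1.CS[C:2](C)=[CH2:9]>>CS[C@@:2]1(C)[C@:4]2(C)[N:11]=[CH:7][C@@H:8]([N:3]=[N:6]2)[CH2:9]1`

Read from left to right, both reactions drawn here are of one class: each is a Diels-Alder reaction of an azine with an alkene or allene.

One group separates the two drawings: the methyl member has a methyl group on C2 of the alkene, and the methylthio member has a methylthio group there, joined to C2 through sulfur. The rest is the same in both. The azine in each is a methyl-substituted triazine, a six-membered ring of three carbons and three nitrogens. Its methyl group stands on C4, between N6 and N11, and C8 lies across the ring from C4. The alkene in each has its double bond between C2 and C9. C9 is a plain methylene end, and C2 carries one methyl group in both members beside the group that varies.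

In both reactions two bonds form, C4-C2 and C8-C9, so the alkene spans the ring from corner to opposite corner. C2-C9 drops to a single bond, as do C4-N6, C4-N11, N3-C8 and C7-C8, while N6-N3 and N11-C7 rise to double bonds. The varied group therefore sits directly on C2, an atom that gains a bond. Each product is a bridged bicycle with C4 and C8 as bridgeheads, linked by three two-atom bridges: N11-C7, N6-N3 and C2-C9.

Which barrier is the lower is said only for gaps over 1.0 kcal/mol; a barrier means, for both members, the height above the separated molecules; the geometries come from B3LYP-D3(BJ)/def2-SVP for both kinds of energy, the harmonic frequencies from the same level; the numbers compared are barriers at B3LYP-D3(BJ)/def2-SVP in the gas phase; a free energy here means 298.15 K and an ideal gas at 1 atm for every molecule; at the saddle point the two molecules move as one: of two molecules' translation and rotation only one molecule's is left, and the free energy counts that loss where the electronic energy does not.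

For the methyl member the barrier in electronic energy is 18.7 kcal/mol, for the methylthio member it is 17.4 kcal/mol: the methylthio member has the lower barrier, by 1.3 kcal/mol.

In free energy the barrier is 34.1 kcal/mol for the methyl member and 33.3 kcal/mol for the methylthio member; at 0.8 kcal/mol apart the two are too close to call.

The change from electronic energy to free energy moves the methyl member's barrier by +15.4 kcal/mol and the methylthio member's by +15.9 kcal/mol; taken as the methylthio member's barrier less the methyl member's, the gap is -1.3 kcal/mol in electronic energy and -0.8 kcal/mol in free energy, a move of 0.5 kcal/mol.

Taking the counted pairs of the class together, 319 pairs of 277 reactions, barriers move by 15.9 kcal/mol in the median, gaps by 0.6 kcal/mol, each taken without its sign; in eight of ten pairs the gap moves by 1.1 kcal/mol at most; where the gap is called in electronic energy, in 193 pairs, the order holds in free energy in 157, turns in none and is too close to call in 36; this pair is one of those counted.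

For a further pair of this class, the gap in electronic energy carries over to free energy as it is, within 1.1 kcal/mol in eight cases of ten; a barrier by itself moves by 15.9 kcal/mol in the median, at least twice as far as a gap (0.6 kcal/mol); these numbers are on the change of the kind of energy alone, not on how true the harmonic treatment is.

Worked on this pair: a move of 0.5 kcal/mol, within the allowance of 1.1 kcal/mol; the methylthio member has the lower barrier in electronic energy; in free energy the two are too close to call.

How often such an estimate holds was counted on some computed cases of the class; for further cases it may hold less often.

With the geometries unchanged, a better level, ωB97M-V/def2-TZVP, gives electronic barriers of 23.1 kcal/mol for the methyl member and 24.4 kcal/mol for the methylthio member. By those values the methyl member has the lower barrier, the reverse of the order found above. In free energy, by the same corrections as above, they become 38.5 kcal/mol for the methyl member and 40.3 kcal/mol for the methylthio member, so there the methyl member has the lower barrier.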